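`CC[C@:5]1(CC#N)[CH2:8][C:7](=O)[O:4]1`

C8-C5 and O4-C7 are the bonds to keep your eye on as you read this drawing: `CC[C@:5]1(CC#N)[CH2:8][C:7](=O)[O:4]1>>CC[C:5](CC#N)=[O:4].O=[C:7]=[CH2:8]`. The step drawn here, read from left to right, is a [2+2] cycloreversion of a beta-lactone to a ketene and a carbonyl compound. What do you have on the left? The lactone `CC[C@:5]1(CC#N)[CH2:8][C:7](=O)[O:4]1` has a four-membered ring. Its ring atoms, in order, are O4, C5, C8 and C7. C7 carries a carbonyl oxygen outside the ring, and C8 is a methylene carbon. C5 bears an ethyl group and a cyanomethyl group, and it is a stereocentre as drawn. And on the right? You have two separate molecules. One is the ketone `CC[C:5](=[O:4])CC#N`, whose carbonyl carbon is C5 and whose carbonyl oxygen is O4; C5 is no stereocentre there. The other is the ketene `[CH2:8]=[C:7]=O`, in which C7 links the methylene carbon C8 to the carbonyl oxygen of the lactone. What has to go? C8-C5 breaks, and O4-C7 breaks. What is new on the product side? No pair of atoms that stands apart on the left is bonded on the right. C5-O4 rises to a double bond, and C8-C7 rises to a double bond.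

Both levels are run on one set of geometries, from B3LYP-D3(BJ)/def2-SVP; the energies are electronic, in the gas phase; by reaction energy is meant the difference between the separate, relaxed molecules of the two sides. From M06-2X/def2-TZVP to ωB97M-V/def2-TZVP this step's reaction energy goes from 28.1 kcal/mol to 29.5 kcal/mol: the reaction energy shifts by +1.4 kcal/mol. Over 167 counted steps of this class, the median shift is +1.6 kcal/mol, with eight of ten between +1.0 kcal/mol and +2.1 kcal/mol; this step is among those counted and lies inside that span. Given a further step of the class, add 1.6 kcal/mol to its reaction energy at M06-2X/def2-TZVP to estimate the one at ωB97M-V/def2-TZVP; the margin is 0.6 kcal/mol (how far the span above reaches from its median); what the margin covers is the shift's spread among the counted steps, not the error of either level. Worked on this step, 28.1 kcal/mol plus 1.6 kcal/mol makes 29.7 kcal/mol; the value computed at ωB97M-V/def2-TZVP is 29.5 kcal/mol, a gap of 0.2 kcal/mol, inside the margin.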